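`c1ccc([CH2:9][S:3][S@@:8](C2CCC2)=[O:7])cc1`

The carbon C9 carries a phenyl ring and one of its hydrogens is H9; C9 is also bonded to the sulfur S3. S3 is joined to a second sulfur, S8, and S8 bears a cyclobutyl ring and the oxygen O7. H9 and O7 therefore stand at the two ends of a chain of atoms that runs through C9, S3 and S8. The reaction as drawn is `c1ccc([CH2:9][S:3][S@@:8](C2CCC2)=[O:7])cc1>>C1CC([S:8][OH:7])C1.c1ccc([CH:9]=[S:3])cc1`. As drawn, from left to right, this step is a syn elimination of a thiosulfinate over five centres, giving a thiocarbonyl compound and a sulfenic acid. Comparing the two sides, two bonds break, H9-C9 and S3-S8, and one new bond forms, H9-O7. C9-S3 rises to a double bond, and S8-O7 drops to a single bond. The phenyl ring stays on C9, which keeps its other hydrogen and S3. The cyclobutyl ring stays on S8, and O7 ends up between S8 and H9. At the saddle point the reacting atoms form a ring of five atoms. That saddle point and the minima on both sides were optimised at B3LYP-D3(BJ)/def2-SVP, and every other level here is a single point on those structures. How high does the saddle point stand above the reactant, what separates the two sides of the step, and how far do these numbers differ from level to level? Unless the sentence names something else, read every energy as electronic energy at B3LYP-D3(BJ)/def2-SVP in the gas phase and every barrier as measured from the reactant at its lowest located minimum. The optimised structures themselves give a 15.0 kcal/mol barrier above the reactant at its lowest located minimum, in electronic energy at B3LYP-D3(BJ)/def2-SVP in the gas phase. For the two sides of the step they give a reaction energy that comes to 12.9 kcal/mol between the separate, relaxed molecules of the two sides, in electronic energy at B3LYP-D3(BJ)/def2-SVP in the gas phase. Now the single points, one basis set after another. The saddle point and the reactant then yield a 19.4 kcal/mol barrier above the reactant at its lowest located minimum, in electronic energy at M06-2X/6-311+G(d,p)//B3LYP-D3(BJ)/def2-SVP in the gas phase. The two sides of the step yield a reaction energy that comes to 8.4 kcal/mol between the separate, relaxed molecules of the two sides, in electronic energy at M06-2X/6-311+G(d,p)//B3LYP-D3(BJ)/def2-SVP in the gas phase. With B3LYP-D3(BJ)/def2-SVP as the reference, M06-2X/6-311+G(d,p)//B3LYP-D3(BJ)/def2-SVP gives a barrier, counted from the reactant at its lowest located minimum, that is 4.4 kcal/mol higher, in electronic energy in the gas phase. The remaining single point, with another basis set, brings a 20.0 kcal/mol barrier above the reactant at its lowest located minimum, in electronic energy at M06-2X/6-31G(d)//B3LYP-D3(BJ)/def2-SVP in the gas phase. Its counterpart for the two sides is a reaction energy that comes to 10.8 kcal/mol between the separate, relaxed molecules of the two sides, in electronic energy at M06-2X/6-31G(d)//B3LYP-D3(BJ)/def2-SVP in the gas phase. With B3LYP-D3(BJ)/def2-SVP as the reference, M06-2X/6-31G(d)//B3LYP-D3(BJ)/def2-SVP gives a barrier, counted from the reactant at its lowest located minimum, that is 5.0 kcal/mol higher, in electronic energy in the gas phase. Outside that comparison, ωB97M-V/def2-TZVP, which benchmarks usually find more accurate, gives this step a barrier of 26.3 kcal/mol and a reaction energy of +19.3 kcal/mol on the same geometries.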